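`C[Si](C)(C)[C:2]1=[C:8](Cl)[CH2:6][N:5]=[N:3][CH2:7]1>>C[Si](C)(C)[C:2]([C:8](Cl)=[CH2:6])=[CH2:7].[N:5]#[N:3]`

`FC(F)(F)O[C:2]1=[C:8](Cl)[CH2:6][N:5]=[N:3][CH2:7]1>>FC(F)(F)O[C:2]([C:8](Cl)=[CH2:6])=[CH2:7].[N:5]#[N:3]`

One class holds both reactions shown: taken from left to right as drawn, either one is a retro-Diels-Alder loss of dinitrogen from a 3,6-dihydropyridazine to a diene.

Both reactions start from the same six-membered ring, with two nitrogens side by side in it and a chlorine on one ring carbon. The left-hand side of each is that one ring compound; the right-hand side is two molecules, a chlorinated open-chain diene and dinitrogen. Going round the ring, C2 is double-bonded to C8, which carries the chlorine; C8 is bonded to C6, C6 to N5, N5 is double-bonded to N3, N3 is bonded to C7, and C7 to C2. In both members C6-N5 and C7-N3 break, and the ring is gone. C6-C8 rises to a double bond, C2-C7 rises to a double bond, C2-C8 drops to a single bond, and the N3-N5 double bond becomes the triple bond of dinitrogen. The one change between the members is the group on C2: trimethylsilyl in the trimethylsilyl member, trifluoromethoxy in the trifluoromethoxy member. On the left-hand side the group sits on an atom whose bonds change, next to C7, which gives up its bond to N3. On the right-hand side it sits on the diene carbon C2, between C7 and C8.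

Neither kind of energy has structures of its own: structures and harmonic frequencies are those of B3LYP-D3(BJ)/def2-SVP; a reaction energy is, for both members, the difference between the separate, relaxed molecules of the two sides, left-hand side subtracted from right-hand side; the level B3LYP-D3(BJ)/def2-SVP and the gas phase are common to the four reaction energies; reaction energies are ranked with their signs, the more negative being the lower, and not ranked at 1.0 kcal/mol or less apart; the conditions behind a free energy are an ideal gas at 1 atm for each molecule, and 298.15 K; one molecule ends as two in both reactions: translation and rotation are gained at the cost of vibration, a gain of entropy that the free energy counts and the electronic energy does not.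

In electronic energy the trimethylsilyl member shows a reaction energy of -27.6 kcal/mol, the trifluoromethoxy member one of -33.4 kcal/mol; the difference comes to 5.8 kcal/mol, and the lower value belongs to the trifluoromethoxy member.

For the reaction energy in free energy the calculation returns -42.8 kcal/mol for the trimethylsilyl member and -47.8 kcal/mol for the trifluoromethoxy member; the difference comes to 5.0 kcal/mol, and the lower value belongs to the trifluoromethoxy member.

Run the trifluoromethoxy member's reaction forwards and the trimethylsilyl member's backwards, on paper: the energy of that exchange is the trifluoromethoxy member's reaction energy less the trimethylsilyl member's.

Between electronic energy and free energy the shifts in reaction energy are -15.2 kcal/mol for the trimethylsilyl member, -14.4 kcal/mol for the trifluoromethoxy member; that takes the difference from -5.8 kcal/mol to -5.0 kcal/mol: a change of 0.8 kcal/mol.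

For this class the count runs over 315 pairs, which draw on 253 reactions: 0.4 kcal/mol is the median size of a difference's change, 14.8 kcal/mol that of a reaction energy's shift; in eight pairs out of ten the change is 0.8 kcal/mol or less; of 240 pairs with a lower member in electronic energy, that member is still the lower in free energy in 216, the other one in none, and the call is too close in 24; this pair is part of that count.

If the pair is a new one of this class, take the difference in free energy to be its value in electronic energy: within 0.8 kcal/mol of that value eight times out of ten; in 216 of the 240 ranked pairs the lower member stays the same; one reaction energy alone shifts by 14.8 kcal/mol in the median, at least double the 0.4 kcal/mol of a difference; agreement between the two settings is counted; the accuracy of the harmonic treatment is a separate matter.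

Carried over unchanged, this pair's difference would be off by 0.8 kcal/mol, within the 0.8 kcal/mol allowed; and the trifluoromethoxy member keeps the lower reaction energy from electronic energy to free energy.

How often such an estimate holds was counted on some computed cases of the class; for further cases it may hold less often.

The electronic reaction energies are better taken from ωB97M-V/def2-TZVP, which on the same geometries gives -33.8 kcal/mol for the trimethylsilyl member and -38.6 kcal/mol for the trifluoromethoxy member.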